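Here is the drawing: `CNC(=O)[C@@H:1]([CH3:2])[O:4][C:7](C)=[O:8]>>CNC(=O)[CH:1]=[CH2:2].C[C:7](=[O:4])[OH:8]`. C1 carries the amide carbonyl, a hydrogen, the methyl carbon C2 and the acetate oxygen O4. O4 is joined to C7, and C7 carries the carbonyl oxygen O8 and a methyl group. C2 bears H2. I commit to the changes. H2-O8 forms. H2-C2 breaks. C1-O4 breaks. C2-C1 rises to a double bond. O4-C7 rises to a double bond. C7-O8 drops to a single bond. At the transition state the reacting atoms form a ring of six atoms.

As drawn, from left to right, this step is an ester pyrolysis (syn elimination of an acid from a carboxylic or carbonic ester).

How high should this be? The forecaster reasoned that the transition state would need a strong carbon-hydrogen bond and a carbon-oxygen bond both partly broken. It expected no special lowering from the methyl group. The forecaster thought the amide carbonyl on C1 would help through conjugation with the forming double bond. The forecaster concluded that the amide would bring the barrier down a little on balance. For the reaction energy, the forecaster reasoned that a carbon-oxygen bond and a carbon-hydrogen bond would be traded for a carbon-carbon pi bond and an oxygen-hydrogen bond. It expected the products to lie above the reactant in electronic energy, and it thought conjugation would offset part of the cost.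

Now I need an energy. What follows is electronic energy at ωB97M-V/def2-TZVP on geometries from B3LYP-D3(BJ)/def2-SVP in the gas phase wherever nothing else is named, with each barrier counted from the reactant at its lowest located minimum. The calculation gives a 53.6 kcal/mol barrier in electronic energy above the reactant at its lowest located minimum at ωB97M-V/def2-TZVP//B3LYP-D3(BJ)/def2-SVP in the gas phase. The blind forecast of 45.0 kcal/mol for the barrier in electronic energy above the reactant at its lowest located minimum at ωB97M-V/def2-TZVP//B3LYP-D3(BJ)/def2-SVP in the gas phase was 8.6 kcal/mol too low.

I go through the kinds of energy in turn. Zero-point energy comes in with a 49.0 kcal/mol barrier in electronic energy with zero-point energy above the reactant at its lowest located minimum at ωB97M-V/def2-TZVP//B3LYP-D3(BJ)/def2-SVP in the gas phase. Enthalpy stands at a 49.0 kcal/mol barrier in enthalpy above the reactant at its lowest located minimum at ωB97M-V/def2-TZVP//B3LYP-D3(BJ)/def2-SVP in the gas phase. Free energy brings a 47.3 kcal/mol barrier in free energy (harmonic, 1 atm) above the reactant at its lowest located minimum at ωB97M-V/def2-TZVP//B3LYP-D3(BJ)/def2-SVP in the gas phase. Its other standard state brings a 47.3 kcal/mol barrier in free energy (harmonic, 1 M) above the reactant at its lowest located minimum at ωB97M-V/def2-TZVP//B3LYP-D3(BJ)/def2-SVP in the gas phase.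

The treatment of low modes after Grimme gives each vibration an entropy between that of a harmonic oscillator and that of a free rotor, closer to the rotor the softer the vibration, while zero-point energy and enthalpy stay harmonic. That treatment yields a 48.5 kcal/mol barrier in free energy (low modes after Grimme, 1 atm) above the reactant at its lowest located minimum at ωB97M-V/def2-TZVP//B3LYP-D3(BJ)/def2-SVP in the gas phase. With the other standard state I write down a 48.5 kcal/mol barrier in free energy (low modes after Grimme, 1 M) above the reactant at its lowest located minimum at ωB97M-V/def2-TZVP//B3LYP-D3(BJ)/def2-SVP in the gas phase.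

I keep the geometries and change the method. The barrier in electronic energy above the reactant at its lowest located minimum in the gas phase, always with the saddle point and the minima on both sides as optimised at B3LYP-D3(BJ)/def2-SVP, comes to 48.2 kcal/mol at B3LYP-D3(BJ)/def2-SVP, 50.5 kcal/mol at B3LYP/6-31G(d), 50.7 kcal/mol at PBE0-D3(BJ)/def2-SVP, 53.6 kcal/mol at ωB97X-D/def2-SVP and 53.6 kcal/mol at ωB97M-V/def2-TZVP. I take the shifts one at a time. Set against B3LYP-D3(BJ)/def2-SVP, B3LYP/6-31G(d)//B3LYP-D3(BJ)/def2-SVP raises the barrier, counted from the reactant at its lowest located minimum, by 2.3 kcal/mol, both in electronic energy in the gas phase. Then, set against B3LYP-D3(BJ)/def2-SVP, PBE0-D3(BJ)/def2-SVP//B3LYP-D3(BJ)/def2-SVP raises the barrier, counted from the reactant at its lowest located minimum, by 2.5 kcal/mol, both in electronic energy in the gas phase. And set against B3LYP-D3(BJ)/def2-SVP, ωB97X-D/def2-SVP//B3LYP-D3(BJ)/def2-SVP raises the barrier, counted from the reactant at its lowest located minimum, by 5.4 kcal/mol, both in electronic energy in the gas phase.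

Where does the step lead? The path ends on a reaction energy in electronic energy between the minima at the two ends of the path at ωB97M-V/def2-TZVP//B3LYP-D3(BJ)/def2-SVP in the gas phase that comes to 9.0 kcal/mol. I note a reaction energy in electronic energy between the minima at the two ends of the path at B3LYP-D3(BJ)/def2-SVP in the gas phase that comes to 8.7 kcal/mol. The calculation also has a reaction energy in electronic energy between the separate, relaxed molecules of the two sides at ωB97M-V/def2-TZVP//B3LYP-D3(BJ)/def2-SVP in the gas phase that comes to 19.6 kcal/mol. The blind forecast of 10.0 kcal/mol for the reaction energy in electronic energy between the separate, relaxed molecules of the two sides at ωB97M-V/def2-TZVP//B3LYP-D3(BJ)/def2-SVP in the gas phase was 9.6 kcal/mol too low.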